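`C/[C:1](N)=[N:8]\[C@@H:3](N)[OH:5]`

This step makes C1-O5 and breaks C3-O5, and both bonds can be read off the reaction as drawn: `C/[C:1](N)=[N:8]\[C@@H:3](N)[OH:5]>>C[C@@:1](N)(/[N:8]=[CH:3]\N)[OH:5]`. The steps of its class are taken from two public data sets and computed anew: those in which the same pattern of bonds between the same elements forms, breaks and changes in order.

The reactant, `C/[C:1](N)=[N:8]\[C@@H:3](N)[OH:5]`, is a neutral open chain in which the nitrogen N8 links two carbons, with a double bond to C1 and a single bond to C3. C1 carries a methyl group and an amino group and has no bond to oxygen. C3 carries one hydrogen, an amino group and the hydroxyl group whose oxygen is O5. With N8 as its fourth neighbour, C3 is a stereocentre, and it is drawn with a defined configuration.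

In the reaction as drawn, O5 keeps its hydrogen and passes, as a hydroxyl group, from C3 to C1 across N8. Both amino groups remain on their carbons, the methyl group remains on C1, and the hydrogen on C3 remains there. No hydrogen changes its atom, and reactant and product are isomers. C1-N8 drops to a single bond, and C3-N8 rises to a double bond.

New in the product, `C[C@:1](N)([OH:5])/[N:8]=[CH:3]\N`, are the C1-O5 bond and the double bond C3-N8. C1 now bears a methyl group, an amino group, a hydroxyl group and N8, and it is the stereocentre of this molecule, again drawn with a defined configuration. C3 now bears one hydrogen and an amino group beside its double bond to N8. The reacting atoms C1, N8, C3 and O5 form a ring of four atoms at the saddle point.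

Barriers from the minimum at the reactant end of the path, in electronic energy, in the gas phase, on geometries optimised at B3LYP-D3(BJ)/def2-SVP. Between M06-2X/def2-TZVP and ωB97M-V/def2-TZVP this step's barrier moves by -3.8 kcal/mol: from 55.4 kcal/mol to 51.6 kcal/mol. Its class, 72 steps computed alike, has a median of -3.7 kcal/mol for that change, with eight of ten from -4.5 kcal/mol to -2.5 kcal/mol: this step lies inside that span. Add the class's median to a barrier at M06-2X/def2-TZVP: in eight of ten or more of these steps the sum lay within 1.2 kcal/mol of the barrier at ωB97M-V/def2-TZVP; on a next step of the class allow for as much. On this step itself 55.4 kcal/mol with the median added gives 51.7 kcal/mol, 0.1 kcal/mol from the 51.6 kcal/mol at ωB97M-V/def2-TZVP: within that allowance; with nothing added the two barriers lie 3.8 kcal/mol apart; this step is itself among the 72 steps counted.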